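Let me read the drawing: `c12sc(nc1ccc(c2)CN(C)C)NC(=O)N/N=C/c1ccc(OCc2ccc(Cl)cc2)[c:8]c1OC[CH:9]=[CH2:7]>>CN(C)Cc1ccc2nc(sc2c1)NC(=O)N/N=C/c1ccc(OCc2ccc(Cl)cc2)[c:8]2c1OC[C@H:9]2[CH2:7]`

C8 is an aromatic ring carbon with an open valence. On one side stands the ring carbon that bears the chlorobenzyloxy oxygen. On the other stands the ring carbon that bears the allyl ether oxygen. That ether oxygen carries a methylene, and the methylene carries C9. C9 is the inner alkene carbon and C7 the terminal one.

I commit to the bond changes. C9-C8 forms. C7-C9 becomes single. In the product C7 carries the open valence.

In kind, the step is a five-membered ring closure by an aryl radical on an allyl group.

What should the structures alone suggest? The forecaster reasoned that an aryl radical is very reactive. It argued that the new bond should be strong, and that the energy released should be large. The forecaster concluded that such a driving force should give a low barrier and an early transition state. The forecaster judged that the main cost would be turning the allyl group so that the alkene meets the radical orbital. An early transition state should leave C9-C8 long. The forecaster thought the closing ring would pull it in slightly.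

Now the two bonds at the transition state. The computed geometry shows C9-C8 measuring 2.36 Å at the saddle point beside a C7-C9 length of 1.34 Å in the transition state.

The forecast of 2.30 Å for C9-C8 turned out 0.06 Å too short.

The calculation's remaining pictures give C7-C9 of length 1.32 Å at the start of the path, and C7-C9 at 1.48 Å at the path's end with a C9-C8 distance of 1.52 Å in the path's last minimum.

How high is the climb? I fix the convention: gas-phase electronic energy is meant, measured from the starting minimum.

OrbMol v2 (a neural network potential) yielded both geometries and energies.

The climb comes out as a 1.7 kcal/mol barrier. The barrier belongs to a single initial conformer.

The blind guess of 5.5 kcal/mol for the barrier turned out 3.8 kcal/mol too high.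

Where does the step land? I write down a reaction energy of -36.6 kcal/mol from start to end of the path. The potential approximates ωB97M-V with def2-TZVPD.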